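`C/[CH:2]=[CH:6]/[CH:5]=[CH:3]/C#N.FC(F)(F)[CH:9]=[O:1]>>C[C@H:2]1[CH:6]=[CH:5][C@@H:3](C#N)[C@H:9](C(F)(F)F)[O:1]1`

`CO/[CH:3]=[CH:5]/[CH:6]=[CH:2]/C.FC(F)(F)[CH:9]=[O:1]>>CO[C@@H:3]1[CH:5]=[CH:6][C@H:2](C)[O:1][C@H:9]1C(F)(F)F`

As drawn, from left to right, either reaction is a hetero-Diels-Alder reaction of a diene with a heterodienophile.

Both the cyano member and the methoxy member start from the same aldehyde, trifluoroacetaldehyde, whose carbonyl carbon C9 bears a trifluoromethyl group and is double-bonded to O1. Both also have a diene chain of four carbons, in which the double bonds C6-C2 and C3-C5 are linked by the single bond C5-C6, and a methyl group stands on C2. In each member two bonds form: C3-C9 joins one end of the diene to the carbonyl carbon, and C2-O1 joins the other end to the carbonyl oxygen. No bond breaks. C3-C5 drops to a single bond, C6-C2 drops to a single bond, C9-O1 drops to a single bond, and C5-C6 rises to a double bond. The one group that differs stands on C3, an atom that gains a new bond: the cyano member carries a cyano group there, and the methoxy member carries a methoxy group, attached through its oxygen. Each product is a six-membered ring of O1, C2, C6, C5, C3 and C9, with the methyl group on C2, the trifluoromethyl group on C9 and the varied group on C3.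

The energies in both media rest on the geometries optimised in the gas phase; at 1.0 kcal/mol or less a gap counts as too close to call; every barrier below is an electronic energy at B3LYP-D3(BJ)/def2-SVP; the two barriers have one kind of zero: the separated molecules. In the gas phase the calculation gives 11.8 kcal/mol for the cyano member and 13.1 kcal/mol for the methoxy member: the cyano member has the lower one, by 1.3 kcal/mol. In a conductor-like polarizable continuum model of acetonitrile the barrier is 12.7 kcal/mol for the cyano member and 13.2 kcal/mol for the methoxy member, a gap of 0.5 kcal/mol: too close to call. With the change of medium the cyano member's barrier moves by +0.9 kcal/mol and the methoxy member's by +0.1 kcal/mol; with its sign, as the methoxy member's barrier less the cyano member's, the gap reads +1.3 kcal/mol and then +0.5 kcal/mol: a move of 0.8 kcal/mol. Across 501 counted pairs of 513 reactions in this class, the sizes of the moves have these medians: 0.9 kcal/mol for a barrier, 0.6 kcal/mol for a gap; for eight of ten gaps the move is 1.3 kcal/mol or less; counted over the 350 pairs whose gap is called in the gas phase: the same order in the conductor-like model of acetonitrile in 322, the other order in none, too close to call in 28; this pair is among those counted. When a further pair of the class is taken up, the gap in the conductor-like model of acetonitrile is estimated as the gap in the gas phase, plus or minus 1.3 kcal/mol in eight cases of ten; against a gap's 0.6 kcal/mol, a barrier's own median move is 0.9 kcal/mol: more, but not twice as much; these numbers are on the change of medium alone, not on how true the continuum model is. Here the gap moves by 0.8 kcal/mol and so lies within the 1.3 kcal/mol that eight of ten keep; the cyano member has the lower barrier in the gas phase; in the conductor-like model of acetonitrile the two are too close to call.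

How often such an estimate holds was counted on some computed cases of the class; for further cases it may hold less often.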